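On seeing `C[Si](C)(C)[C:9]1=[CH:10][C@:7]2(F)[CH:11]=[CH:8][C@H:2]1[O:6][C:1]2=O`, the forecaster thought of a bridge that would leave as carbon dioxide. What can be read off the drawing before any number is asked for? The lactone bridge spans two carbons of a six-membered carbon ring. One of them, C7, bears the fluorine; the other, C2, bears a hydrogen and sits next to C9, the carbon with the trimethylsilyl group. C7-C1 breaks and C2-O6 breaks. What remains is `C[Si](C)(C)c1cccc(F)c1` beside `O=C=O`, and no new bond forms.

The forecaster reasoned that the carbon-oxygen bond was the more polarized and the weaker of the two. It reasoned that stretching this bond would put positive character on C2. The silyl group on C9 was thought to stabilize that character, so C2-O6 should be the more stretched bond at the saddle point. The forecaster argued that the fluorine on C7 would disfavour positive character there, so C7-C1 should be stretched less. For the height of the climb, the forecaster judged that loss of carbon dioxide from such an adduct would be facile yet would need some push. It thought that the silyl group would take a little off the barrier and that the fluorine would add a little. The forecaster pictured moderately extended bonds and a ring that would still be far from flat, and it concluded that the transition state would be central.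

What has to be known before anything else? Where the two bonds start. The optimised structure has C7-C1 at 1.56 Å at the reactant end of the path and C2-O6 at 1.47 Å. How long is the carbon-carbon bond at the top of the path? The saddle point, marked by a single imaginary frequency of 615i cm-1, shows C7-C1 at 1.78 Å at the transition state. On this distance, the forecast of 1.90 Å for C7-C1 was 0.12 Å too long, which counts as a hit. And the carbon-oxygen bond? There the calculation finds C2-O6 at 1.90 Å. The forecast of 2.15 Å for C2-O6 was 0.25 Å too long.

A length alone does not tell how much of a bond is left, so a second measure is needed, and it must be defined: charges are IAO charges and bond orders are Wiberg bond orders in the IAO basis, at B3LYP-D3(BJ)/def2-SVP. By that measure, the bond order of C7-C1 at the transition state, 0.60, is larger than that of C2-O6, 0.46. How much of the way has each bond gone? C7-C1 has made 31% of its change in bond order at the transition state, and C2-O6 has made 48% of its change in bond order. What about the two as a pair? On average the two breaking bonds stand at 39% of their change in bond order. The motion across the saddle point can be questioned as well: of the stretching of the two breaking bonds in the imaginary mode, C7-C1 makes up 48%. The bridge itself shows a bond order of 1.40 for O6-C1 at the transition state. Does the path hold any stop between the two ends? In the calculation, the path runs in one stage. That leaves the place of the saddle point along the path, and here the blind forecast that the transition state would be central does not hold: this is an early transition state.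

Now the energies, and a sceptic asks by which convention they are counted: the level is ωB97M-V/def2-TZVP//B3LYP-D3(BJ)/def2-SVP in the gas phase and the energies are given in electronic energy, unless something else is named; a barrier is counted from the minimum at the reactant end of the path. Where does the path end? The products lie at a -48.5 kcal/mol reaction energy in electronic energy between the minima at the two ends of the path at ωB97M-V/def2-TZVP//B3LYP-D3(BJ)/def2-SVP in the gas phase. Does a surrounding medium matter for the climb? For the polar case, going from the gas phase to the SMD (solvation model based on density) continuum model of acetonitrile at B3LYP-D3(BJ)/def2-SVP, in electronic energy, moves the barrier, counted from the reactant at its lowest located minimum, by 0.8 kcal/mol, which counts as about the same. How does the answer depend on the functional? One hybrid yields a barrier in electronic energy above the minimum at the reactant end of the path at B3LYP-D3(BJ)/def2-SVP in the gas phase that comes to 13.7 kcal/mol. Another yields a barrier in electronic energy above the minimum at the reactant end of the path at PBE0-D3(BJ)/def2-TZVP//B3LYP-D3(BJ)/def2-SVP in the gas phase that comes to 16.2 kcal/mol. The reference description of this step has a barrier in electronic energy above the minimum at the reactant end of the path at ωB97M-V/def2-TZVP//B3LYP-D3(BJ)/def2-SVP in the gas phase that comes to 18.8 kcal/mol. Concerning that height, the blind forecast of 24.0 kcal/mol for the barrier in electronic energy above the minimum at the reactant end of the path at ωB97M-V/def2-TZVP//B3LYP-D3(BJ)/def2-SVP in the gas phase was 5.2 kcal/mol too high.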